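Which bonds have to be made and broken in `N#C[C:1]#[C:4][CH2:5][O:9][S@:8](=O)c1ccccc1>>N#C[C:1](=[C:4]=[CH2:5])[S@@:8](=O)(c1ccccc1)=[O:9]`?

The step drawn here, read from left to right, is a [2,3] rearrangement of a propargyl sulfinate to an allenyl sulfone. C1-S8 has to form and C5-O9 has to break. In the reactant, a chain runs from the cyano group on C1 along the alkyne C1 and C4 to the methylene carbon C5, and C5 is joined through O9 to the sulfur S8. S8 carries a phenyl group and a doubly bonded oxygen besides its single bond to O9, and it has no bond to C1. The product is an allene, with C1, C4 and C5 in a row and C5 as its methylene end. C1 there bears the sulfur S8, which holds the phenyl group and two doubly bonded oxygens, one of them O9. The triple bond C1-C4 becomes a double bond, C4-C5 rises to a double bond, and O9-S8 rises to a double bond. At the saddle point the reacting atoms C1, C4, C5, O9 and S8 form a ring of five atoms.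

All barriers rest on electronic energies from B3LYP-D3(BJ)/def2-SVP; no structure was relaxed in a solvent model: each such model acts on the gas-phase geometries as they are; each barrier stands above the reactant at its lowest located minimum. In the gas phase this step's barrier is 33.0 kcal/mol; in a conductor-like polarizable continuum model of acetonitrile it is 30.5 kcal/mol: a change of -2.5 kcal/mol. In the class as counted, 79 steps, the shift of the barrier has -1.9 kcal/mol as its median and -3.1 kcal/mol to -1.3 kcal/mol as the span of eight in ten; this step belongs to those counted and lies within that span. For a further step that belongs to this class, to get the barrier in the conductor-like model of acetonitrile, take 1.9 kcal/mol off the one in the gas phase; the margin that goes with the estimate is 1.2 kcal/mol, the farthest that the span runs from its median; that margin is on the change of medium alone; at 1.2 kcal/mol the margin is over half of the median's 1.9 kcal/mol: the rule says which way the barrier shifts rather than how far. Carried out on this step, the rule gives 33.0 kcal/mol less 1.9 kcal/mol, that is 31.1 kcal/mol; the barrier computed in the conductor-like model of acetonitrile is 30.5 kcal/mol, a distance of 0.6 kcal/mol, inside the margin; without the 1.9 kcal/mol of the rule the gap is 2.5 kcal/mol. Oxidised sulfur needs a larger basis than def2-SVP. This step's gas-phase barrier is better taken from ωB97M-V/def2-TZVP, which on the same geometries gives 26.9 kcal/mol.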